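On seeing the structures, the forecaster thought of an insertion in which the imine would slip into the bond that holds the formyl group on the acid. The reactants are `[NH:1]=[CH2:2]` and `C=[C:7](C(=O)O)[CH:9]=O`, and the product is the single molecule `C=[C:7](C(=O)O)[CH2:2][NH:1][CH:9]=O`. Read off the drawings, three bonds are at stake: C2-C7 forms, N1-C9 forms, and C7-C9 breaks. The double bond C2-N1 of the imine drops to a single bond in the product. The four atoms N1, C2, C7 and C9 make up a ring of four at the transition state, and the formyl group that stands on carbon in the reactant stands on nitrogen in the product.

The forecaster reasoned that a ring of four reacting atoms would be costly to reach. It reasoned that a carbon-carbon single bond would have to be given up with only partial repayment from the two new bonds at the saddle point. On the other side of the ledger, the forecaster held that the carboxylic acid group should steady the charge building on C7 where the formyl group departs, and that the aldehyde's lost conjugation with the alkene would cost something. From this weighing the forecaster expected a high barrier. For the geometry, the forecaster judged the formyl carbon to be electrophilic and the imine nitrogen to be a fair nucleophile. It mistakenly thought the imine carbon a nucleophile, though only a weak one, toward C7, which it pictured as already depleted by its two carbonyl substituents; in fact the imine carbon is electrophilic, and those substituents make the terminal carbon, not C7, the electrophilic end of the alkene. The new nitrogen-carbon contact was therefore expected to be the tighter of the two forming bonds. As to position, the forecaster expected a central transition state, with the breaking bond stretched and both new bonds partly made.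

Turning to the geometry of the saddle point, the calculation gives lengths of 2.16 Å for C2-C7 and 1.63 Å for N1-C9 and 1.92 Å for C7-C9 at the transition state. A length alone does not say what share of a bond is present, and for that a convention is needed: charges are IAO charges and bond orders are Wiberg bond orders in the IAO basis, at B3LYP-D3(BJ)/def2-SVP on the data set's geometries. In these terms the calculation gives a bond order of 0.31 for C2-C7 at the transition state and a bond order of 0.69 for N1-C9, and for the departing formyl group it gives a bond order of 0.51 for C7-C9. The imine bond itself shows a bond order of 1.41 for C2-N1. On how far each forming bond has come: C2-C7 stands at 31% of its change in bond order, and N1-C9 stands at 55% of its change in bond order. For the breaking bond, C7-C9 stands at 50% of its change in bond order. On the two forming bonds compared: at the transition state, C2-C7 is less advanced than N1-C9. Over the whole set, the three forming and breaking bonds have made 46% of their change in bond order on average at the transition state. The charges the calculation assigns in the four-membered ring include a charge of 0.29 e on C9 and a charge of -0.36 e on N1.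

The energies need their convention before they are quoted: barriers are counted from the separate reactants, each as the data set optimised it on its own; unless something else is named they are given in electronic energy, in the gas phase, at B3LYP-D3/TZVP. The energies are the RGD1 data set's own, at B3LYP-D3/TZVP; the set assigned the saddle point to this reaction with a trained classifier and reports no path followed from it at a DFT level; bond orders and charges are ours, at B3LYP-D3(BJ)/def2-SVP on the data set's geometries. What is shown, then, is a saddle point with its energy and the two sides with theirs. For the forward direction the calculation gives a barrier of 54.4 kcal/mol in electronic energy at B3LYP-D3/TZVP in the gas phase (above the separate reactants, each as the data set optimised it on its own). Between the two sides it gives a reaction energy of -38.4 kcal/mol in electronic energy at B3LYP-D3/TZVP in the gas phase (between the molecules of the two sides, each as the data set optimised it on its own). For the way back it gives a 92.8 kcal/mol reverse barrier in electronic energy at B3LYP-D3/TZVP in the gas phase (above the product as the data set optimised it on its own).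

The verdicts can now be taken item by item. On the height of the barrier, the blind forecast of 47.0 kcal/mol for the barrier in electronic energy at B3LYP-D3/TZVP in the gas phase (above the separate reactants, each as the data set optimised it on its own) came out 7.4 kcal/mol too low. On the new carbon-carbon contact, the blind forecast of 2.10 Å for C2-C7 at the transition state came out 0.06 Å too short, which counts as a hit. On the new nitrogen-carbon contact, the forecast of 1.90 Å for N1-C9 came out 0.27 Å too long. On the position of the saddle point, the blind forecast that the transition state would be central holds: the transition state is central.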